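I start with what is drawn. The alkyne is the same in both reactions, `C[C:8]#[C:6]Br`: a methyl group on C8, a bromine on C6. The azide is what changes. In `[N-:3]=[N+:4]=[N:2]c1cccc(C(F)(F)F)c1` N2 carries a 3-(trifluoromethyl)phenyl group, and in `CC(C)(C)[N:2]=[N+:4]=[N-:3]` N2 carries a tert-butyl group. So the change sits directly on a reacting atom. The two new bonds are N2-C8 and N3-C6. They close a ring of five atoms in `Cc1c(Br)nnn1-c1cccc(C(F)(F)F)c1`.

Before any number, I take up what a forecaster made of these structures. The forecaster expected the tert-butyl group and the methyl on C8 to be pushed toward one another as N2 approaches C8, and it reasoned that this would add to the barrier. The forecaster thought that an alkyl azide would offer no low-lying empty orbital to accept density from the alkyne. The forecaster reasoned that the trifluoromethyl group would pull density out of the ring, which should lower the empty orbitals of the aryl azide. A flat ring would also place less near the methyl on C8. The forecaster concluded that the 3-(trifluoromethyl)phenyl member would have the lower barrier. It guessed a size for the gap too.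

Unless something else is named, an energy here is an electronic energy at ωB97M-V/def2-TZVP on geometries from B3LYP-D3(BJ)/def2-SVP in the gas phase, and a barrier is counted from the separated molecules. The blind forecast that the 3-(trifluoromethyl)phenyl member would have the lower barrier holds: the barrier in electronic energy above the separated molecules at ωB97M-V/def2-TZVP//B3LYP-D3(BJ)/def2-SVP in the gas phase for the 3-(trifluoromethyl)phenyl member, 21.2 kcal/mol, is lower than that for the tert-butyl member, 22.8 kcal/mol. As to the size of the gap, the blind forecast of 2.5 kcal/mol for the gap by which the 3-(trifluoromethyl)phenyl member would lie below the other, both barriers taken in electronic energy above the separated molecules at ωB97M-V/def2-TZVP//B3LYP-D3(BJ)/def2-SVP in the gas phase, came out 0.9 kcal/mol too large, which counts as a hit.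

I now set the two members against each other. The barrier in electronic energy above the separated molecules at ωB97M-V/def2-TZVP//B3LYP-D3(BJ)/def2-SVP in the gas phase of the 3-(trifluoromethyl)phenyl member lies 1.6 kcal/mol below that of the tert-butyl member.

I go to the transition states. The group sits on N2. The bonds to ask about are N2-C8 and N3-C6. I take the tert-butyl member. N3-C6 at the transition state of the tert-butyl member, 2.12 Å, is shorter than N2-C8, 2.29 Å. Now the 3-(trifluoromethyl)phenyl member. N2-C8 at the transition state of the 3-(trifluoromethyl)phenyl member, 2.30 Å, is longer than N3-C6, 2.14 Å. Across the pair, the two members are about the same in the N2-C8 distance, the N3-C6 distance, the charge on C8 and the charge on C6, all at the transition state.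

For how far each bond has come I need a measure: the bond orders are of Wiberg's kind, in the IAO basis and the charges are IAO charges, at B3LYP-D3(BJ)/def2-SVP. N3-C6 and N2-C8 are about equally far along at the transition state of the tert-butyl member, and N3-C6 and N2-C8 are about equally far along at the transition state of the 3-(trifluoromethyl)phenyl member. I place the saddle points on the path: the transition state is early in both members.

Where does the step end? The reaction energy in electronic energy between the separate, relaxed molecules of the two sides at ωB97M-V/def2-TZVP//B3LYP-D3(BJ)/def2-SVP in the gas phase for the tert-butyl member, -74.9 kcal/mol, and that for the 3-(trifluoromethyl)phenyl member, -74.0 kcal/mol, are about the same.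

That leaves the two ends of the new bonds on the azide. N2 carries the group I changed, and I look at its charge: the charge on N2 at the transition state of the tert-butyl member, -0.23 e, is more negative than that at the transition state of the 3-(trifluoromethyl)phenyl member, -0.20 e. N3 is the terminal nitrogen, and it carries a charge too: the charge on N3 at the transition state of the tert-butyl member, -0.16 e, is more negative than that at the transition state of the 3-(trifluoromethyl)phenyl member, -0.11 e.

Does the charge on N3 at the transition state go along with the barrier in this pair?

In this pair the lower barrier in electronic energy above the separated molecules at ωB97M-V/def2-TZVP//B3LYP-D3(BJ)/def2-SVP in the gas phase goes with the less negative charge on N3 at the transition state.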